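Two groups stand at one end of the chain in `FC(F)(F)[C:6](/[CH:4]=[CH:3]\[CH:7]=[CH:9]/[CH3:11])=[CH:8]\F>>FC(F)(F)/[C:6](=[CH:4]/[CH:3]=[CH:7]\[CH:9]=[CH2:11])[CH2:8]F`: a fluorine on C8 and a trifluoromethyl group on its neighbour C6. The other end is plain: C11 is a methyl carbon, one of its three hydrogens is H11, and its neighbour C9 bears one hydrogen and nothing else. Between these ends, C4, C3 and C7 each carry one hydrogen. The reactant is an open triene of seven chain carbons, with C8 and C11 at its two ends and double and single bonds taking turns along it. The reaction carries one hydrogen from one end of that chain to the other. H11 leaves C11 and lands on C8: the H11-C11 bond breaks and the H11-C8 bond forms. The three double bonds each move over by one position: C6-C8, C3-C4 and C9-C7 each drop to a single bond, and C4-C6, C7-C3 and C11-C9 each rise to a double bond. In the product, C11 is a methylene end, and C8 bears two hydrogens and the fluorine, as a fluoromethyl group on C6.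

47 reactions that we have computed ourselves make up a card (a summary in numbers, counted over reactions of one class) of this reaction's class: each is, as drawn, a [1,7]-sigmatropic hydrogen shift; they all start from a hepta-1,3,5-triene with one group, at position 3, or a hepta-1,3,5-triene with two groups, at positions 1 and 2, or 2 and 7, and bear the hydrogen that shifts on carbon 7 of that chain; the card takes, of each reaction, the path that forms the new double bonds in the (E) and (Z) forms. The setting: electronic energy, ωB97M-V/def2-TZVP//B3LYP-D3(BJ)/def2-SVP, the gas phase; a barrier is measured from the minimum at the reactant end of the path. 23.9 kcal/mol is the card's median barrier, and 23.0 kcal/mol to 27.1 kcal/mol holds eight of ten of its barriers. With each member left out in turn, the median of the others misses its barrier by 1.3 kcal/mol on the mean and comes within two kcal/mol for 70% of them. For this reaction the estimate, the median of the other members, is 23.8 kcal/mol. Computed for this reaction itself, the barrier is 26.1 kcal/mol. Among the card's barriers this one lies inside the span that holds eight of ten. By 2.3 kcal/mol the estimate is too low: a miss larger than the card's mean error, 1.3 kcal/mol. At the saddle point, the card has H11-C8 between 1.35 Å and 1.39 Å in eight of ten reactions and estimates 1.37 Å; calculated: 1.36 Å; the card has H11-C11 between 1.36 Å and 1.39 Å in eight of ten reactions and estimates 1.37 Å; calculated: 1.36 Å.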